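Reading `CC(C)/[N:9]=[C:6](\C)[CH-:1][N+:5]#[C:7]C>>CC(C)[n:9]1[c:7](C)[n:5][cH:1][c:6]1C` from the left, a methyl group sits on C7, a second methyl group sits on C6, and an isopropyl group sits on N9. C1 carries one hydrogen and the formal negative charge, and N5, triply bonded to C7, carries the formal positive charge. As drawn, from left to right, this step is a ring closure of a C-imidoyl nitrile ylide to an imidazole.

Which bonds have to change? The one new bond is C7-N9, and it joins the two ends of the open chain. The drawn product holds a five-membered ring. In the drawing, C6-N9 drops to a single bond and C1-C6 rises to a double bond. C7-N5 is triple on the left and double on the right.

That leaves open questions. How far has the new bond come at the transition state, and what has happened to the other three bonds by then? Does charge pass from N9 to C7 on the way there?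

The saddle point has a single imaginary frequency of 119i cm-1. The bond orders are of Wiberg's kind, in the IAO basis and the charges are IAO charges, at B3LYP-D3(BJ)/def2-SVP. How long is the forming bond at this point? The optimised structure has C7-N9 at 2.64 Å at the transition state, against C7-N9 at 1.38 Å at the product end of the path. Its bonding stands at a C7-N9 bond order of 0.17 at the transition state. C7-N9 has covered 8% of the way to its product bond order.

And the other three bonds? The saddle point carries a C1-C6 bond order of 1.14, a C7-N5 bond order of 2.08 and a C6-N9 bond order of 1.72. This is an early transition state.

Now the charge on the nitrogen end of the new bond. The calculation places -0.34 e on N9 at the reactant end of the path and -0.34 e on N9 at the transition state. Its partner at the other end carries 0.03 e on C7 at the reactant end of the path and 0.08 e on C7 at the transition state.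

How high is the climb to this saddle point? In what comes next, barriers are counted from the minimum at the reactant end of the path; unless something else is named they are given in free energy (low modes after Grimme, 1 atm), in the gas phase, at ωB97M-V/def2-TZVP//B3LYP-D3(BJ)/def2-SVP. The calculation gives a barrier in free energy (low modes after Grimme, 1 atm) above the minimum at the reactant end of the path at ωB97M-V/def2-TZVP//B3LYP-D3(BJ)/def2-SVP in the gas phase that comes to 1.3 kcal/mol.

Where does the step end? The path closes with a reaction energy in free energy (low modes after Grimme, 1 atm) between the minima at the two ends of the path at ωB97M-V/def2-TZVP//B3LYP-D3(BJ)/def2-SVP in the gas phase that comes to -60.7 kcal/mol.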